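Student: What happens when these two molecules react, and how high is the barrier they have to cross?

Tutor: Let us read the drawing before anything else, taking it one atom at a time. Here is the step as drawn: `COc1ccc([C:9]#[N+:5][N-:8]C)cc1.Cl[C:4]#[CH:6]>>COc1ccc(-[c:9]2[n:5][n:8](C)[cH:6][c:4]2Cl)cc1`. In the left-hand molecule, C9 carries a phenyl ring that bears a methoxy group opposite the point of attachment, and C9 is triple-bonded to N5. N5 carries the formal positive charge. Its other neighbour, N8, carries the formal negative charge and a methyl group. The chain of reacting atoms therefore runs C9, N5, N8, with the aryl ring at one end and the methyl group at the other. In the alkyne, the two carbons of the triple bond are C4 and C6: C4 bears the chlorine, and C6 bears the lone hydrogen.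

Now look at the right-hand side. C9 is a ring atom that still holds the aryl ring, and N8 is a ring atom that still holds its methyl group. C4 keeps the chlorine and C6 keeps its hydrogen. The product is drawn with no formal charges. It contains a five-membered ring with two neighbouring nitrogen atoms. Two bonds must form to close that ring: C9-C4 joins the aryl-bearing carbon to the chlorine-bearing carbon, and N8-C6 joins the methyl-bearing nitrogen to the hydrogen-bearing carbon.

The step drawn here, read from left to right, is a 1,3-dipolar cycloaddition of a nitrile imine to an alkyne.

Two conventions will serve us from here on. Throughout, the level is B3LYP-D3(BJ)/def2-SVP in the gas phase and the energies are given in electronic energy, unless something else is named; a barrier is counted from the complex of the two partners. For the bonds, by bond order is meant the Wiberg bond order in the IAO basis, by charge the IAO charge.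

The bonds to look at on the path are C9-C4 and N8-C6. Where does the transition state lie? The transition state comes at 19% of the stretch of the path in which the bonds change. At that place on the path, 19% into the stretch of the path in which the bonds change, the electronic energy at B3LYP-D3(BJ)/def2-SVP in the gas phase stands at 10.6 kcal/mol above the complex of the two partners; C9-C4 is 2.42 Å long (bond order 0.19), N8-C6 is 2.40 Å long (0.19).

How high is the barrier? The path has a barrier of 10.6 kcal/mol in electronic energy above the complex of the two partners at B3LYP-D3(BJ)/def2-SVP in the gas phase. Beside it stands a barrier of 12.0 kcal/mol in electronic energy above the complex of the two partners at ωB97M-V/def2-TZVP//B3LYP-D3(BJ)/def2-SVP in the gas phase.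

How far have the bond changes come at the transition state? Judged by how far the bond changes have come at the transition state, 14% on average (under 40% early, over 60% late), the transition state is early; the per cent of the stretch says where it lies on the way, which is another measure. Along the path the bonds change in one stage.

Stay with C9-C4 and N8-C6 for one more stop on the path. 100% into the stretch of the path in which the bonds change, the electronic energy at B3LYP-D3(BJ)/def2-SVP in the gas phase stands at 92.4 kcal/mol below the complex of the two partners; C9-C4 is 1.47 Å long (bond order 1.21), N8-C6 is 1.42 Å long (1.20). Note that the point at 100% of that stretch is not the path's end: its energy stands 16.1 kcal/mol above the minimum at the product end of the path. The calculation gives a -108.5 kcal/mol reaction energy in electronic energy between the minima at the two ends of the path at B3LYP-D3(BJ)/def2-SVP in the gas phase.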